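On seeing `n1n(-c2c3c(nc(C)c2)ccc(OC)c3)cc(C[N:2](CC)CC)n1.O=C([CH2:1][Cl:6])NC>>CNC([CH2:1][N+:2](CC)(Cc1nnn(c1)-c1cc(nc2ccc(cc21)OC)C)CC)=O.[Cl-:6]` the forecaster thought that two neutral partners would become a separated-charge pair. It reasoned that N2 would attack C1 from the rear while chloride left from the opposite side. The forecaster argued that nothing outside the pair would stabilise the developing charge. It expected that to push the barrier up. The forecaster reasoned that the carbonyl beside C1 would bring the barrier down because its low-lying acceptor orbital should overlap with the breaking bond. It mistakenly thought the triazole and quinoline framework could delocalise the emerging ammonium charge as well, though a saturated methylene keeps N2 out of conjugation with those rings. The triazolylmethyl arm should make N2 slightly less basic. The two ethyl groups and the substituted methyl on N2 should make the approach to C1 cost energy. The forecaster assumed that the partners would be well bound to each other beforehand, and that part of this binding would be given up at the saddle point. That loss should raise the barrier too. The forecaster pictured a transition state with the carbon-chlorine bond clearly stretched. It expected N2-C1 to be longer there than the final bond. The forecaster concluded with one figure for the barrier and one length for each changing bond.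

I leave that reasoning there and go to the structures. N2 bears two ethyl groups and a methylene attached to the triazole ring. C1 stands between the amide carbonyl and Cl6. N2-C1 forms and C1-Cl6 breaks. In kind, the step is a halide displacement at carbon by a tertiary amine.

Now I need numbers. The neural network potential OrbMol v2 provided both geometries and energies. One convention comes with them: numbers mean gas-phase electronic energy, counted from the two partners' complex, unless noted. How large is the barrier? The calculation gives a barrier that comes to 28.6 kcal/mol. The blind guess of 23.0 kcal/mol for the barrier lay 5.6 kcal/mol too low. The path started from a single starting conformer.

Next, the bonds. I fix my terms: GFN2-xTB provided the Wiberg bond orders and the charges. The optimised transition state has a bond order of 0.39 for N2-C1 at the transition state beside a bond order of 0.45 for C1-Cl6.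

Now the lengths, the new bond to begin with. In the product I read N2-C1 measuring 1.51 Å in the path's last minimum. The transition state has N2-C1 measuring 1.99 Å at the saddle. The forecast of 2.02 Å for N2-C1 ended up 0.03 Å too long.

The breaking bond is what remains. The reactants give C1-Cl6 of length 1.79 Å at the reactant end. In the computed transition state I see C1-Cl6 measuring 2.36 Å at the saddle. The forecast of 2.35 Å for C1-Cl6 turned out 0.01 Å too short. The potential aims to copy ωB97M-V in def2-TZVPD.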